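What happens in `C/[N:1]=[C:9](C)/[CH:5]=[C:7](/c1cccnc1)[CH3:6]>>C[NH:1]/[C:9](C)=[CH:5]\[C:7](c1cccnc1)=[CH2:6]`, how high is the climb, and where do the changing bonds stand at the top of it?

On first sight of these structures the forecaster reasoned that the cost would lie in a carbon-hydrogen bond that had to break, with only a delocalized transition state to make up for it. Take the drawing slowly with me. C7 carries the pyridine ring and a methyl group, whose carbon is C6, and a double bond joins C7 to C5. C5 is joined by a single bond to C9, which carries a methyl group of its own and a double bond to N1. N1 also carries a methyl group. On the right of the arrow, the former H6 sits on N1. In the same step H6-C6 breaks and H6-N1 forms. C6-C7 rises to a double bond and C5-C9 rises to a double bond, while C7-C5 drops to a single bond and C9-N1 drops to a single bond.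

The step drawn here, read from left to right, is a [1,5] sigmatropic shift of hydrogen from a methyl group, cis to the imine carbon and facing the lone pair of nitrogen, to the nitrogen of a 1-azadiene, giving a dienamine.

Now, what can be said from the drawing alone? The forecaster judged the nitrogen a good acceptor with its lone pair already in place, and it expected this to put the barrier slightly below that of a pure hydrocarbon shift. The methyl carbon at the other end should give no special help. The forecaster reasoned that trading a trisubstituted alkene for a terminal methylene and an imine for a conjugated enamine should leave the two ends close in energy. It concluded that the transition state should be central, with H6 about midway between C6 and N1. Each partial bond should be stretched well beyond its normal length. The forecaster argued that nitrogen was smaller than carbon, so the forming bond should be a bit shorter than the breaking one.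

Let us turn to the calculation. What follows is electronic energy at ωB97M-V/def2-TZVP on geometries from B3LYP-D3(BJ)/def2-SVP in the gas phase, with each barrier counted from the reactant at its lowest located minimum, wherever nothing else is named. For the step you asked about, the calculation gives a barrier of 26.0 kcal/mol at ωB97M-V/def2-TZVP//B3LYP-D3(BJ)/def2-SVP in the gas phase, in electronic energy, above the reactant at its lowest located minimum. The blind forecast of 32.0 kcal/mol for the barrier in electronic energy above the reactant at its lowest located minimum at ωB97M-V/def2-TZVP//B3LYP-D3(BJ)/def2-SVP in the gas phase lies 6.0 kcal/mol over the calculated value.

Next, where does the hydrogen stand at the top? Begin at the carbon end, where the reactant has an H6-C6 distance of 1.10 Å at the reactant end of the path. The saddle point has an H6-C6 distance of 1.38 Å at the transition state. The forecast of 1.42 Å for H6-C6 is 0.04 Å longer than the calculated value and counts as a hit.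

Now look at the nitrogen end, where the finished bond shows an H6-N1 distance of 1.02 Å at the product end of the path. Back at the saddle point, the optimised structure has an H6-N1 distance of 1.32 Å at the transition state. The forecast of 1.34 Å for H6-N1 is 0.02 Å longer than the calculated value and counts as a hit.

One more measure of that same structure remains, so let me define it. Charges are IAO charges and bond orders are Wiberg bond orders in the IAO basis, at B3LYP-D3(BJ)/def2-SVP. The path runs in one stage. The moving atom carries 0.17 e on H6 at the reactant end of the path, and then 0.21 e on H6 at the transition state. On the receiving atom the calculation has -0.30 e on N1 at the reactant end of the path, and then -0.27 e on N1 at the transition state.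

Look at the two bonds to the moving atom, which show an H6-N1 bond order of 0.44 and an H6-C6 bond order of 0.45. Along the chain the same structure has a C6-C7 bond order of 1.29 and a C5-C9 bond order of 1.30. The remaining two come in with a C7-C5 bond order of 1.44 and a C9-N1 bond order of 1.51.

Put these against the two ends of the path. H6-N1 has covered 49% of the way to its product bond order. Likewise, H6-C6 has covered 52% of the way to its product bond order. On average the two forming and breaking bonds stand at 50% of their change in bond order. The blind forecast that the transition state would be central holds: this is a central transition state.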